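`C=C([C:9](N)=[O:6])[CH2:2][OH:5]`

Which bonds have to be made and broken among C2, O5, H5, H2, C9 and O6? Read them off the reaction: `C=C([C:9](N)=[O:6])[CH2:2][OH:5]>>C=C([CH:9](N)[OH:6])[CH:2]=[O:5]`. A carbon-hydrogen bond forms, a hydrogen-oxygen bond forms, a carbon-hydrogen bond breaks, a hydrogen-oxygen bond breaks, a carbon-oxygen single bond becomes a double bond and a carbon-oxygen double bond becomes a single bond: this pattern the step shares with the other members of its class, steps that start from one molecule, all from two public data sets, all recomputed alike. The class takes in which changing bonds share an atom and leaves out all else in a structure; in size the members go up to 10 non-hydrogen atoms.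

What do you have on the left? You have one neutral molecule holding a primary amide and a primary alcohol. A central alkene carbon carries a methylene end through its double bond, and it also carries the amide carbon C9 and the alcohol carbon C2. One atom, that central carbon, separates C2 from C9. C2 bears H2, a second hydrogen and the oxygen O5, and O5 bears H5. C9 bears the amino group and the carbonyl oxygen O6.

Where do the two hydrogens go? C2-H2 and O5-H5 break, and C9-H2 and O6-H5 are the new bonds. What happens between carbon and oxygen? C2-O5 rises to a double bond, and C9-O6 drops to a single bond. At the saddle point you find C2, H2, C9, O6, H5 and O5 in a ring of six atoms. And what is new on the right? C2 is now an aldehyde carbon, and C9 is a carbon bearing a hydrogen, a hydroxyl group and the amino group.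

Electronic energies in the gas phase, barriers from the minimum at the reactant end of the path; both levels on geometries from B3LYP-D3(BJ)/def2-SVP. At B3LYP-D3(BJ)/def2-SVP this step's barrier is 68.6 kcal/mol, at ωB97M-V/def2-TZVP 73.5 kcal/mol: a move by +4.9 kcal/mol. Over 80 steps of the class, computed alike, that change has a median of +3.2 kcal/mol; its middle eight tenths run from +1.9 kcal/mol to +5.4 kcal/mol: this step lies inside that span. An estimate for a next step of the class computed alike: its barrier at B3LYP-D3(BJ)/def2-SVP and the class's median on top, 2.2 kcal/mol either way, for the barrier at ωB97M-V/def2-TZVP; eight of ten or more of the counted steps bear that out. With nothing added this step's barrier at B3LYP-D3(BJ)/def2-SVP lies 4.9 kcal/mol from the one at ωB97M-V/def2-TZVP; the class's median brings it to 71.8 kcal/mol, which is 1.7 kcal/mol off: within the allowance. This step is itself among the 80 steps counted.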